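At the reactant end of the path, no bond has started to change, and the whole step is drawn as `CC(C)(Br)[CH:5]=[O+:7][BH3-:8]>>CC(C)(Br)[CH2:5][O:7][BH2:8]`. The structure at this end, `[BH3-:8][O+:7]=[CH:5]C(C)(C)Br`, is a single molecule in which the boron atom B8 is attached through the oxygen atom O7 to the carbon atom C5. O7 carries a formal positive charge and B8 a formal negative charge. C5-O7 is drawn as a double bond and B8-O7 as a single bond. B8 bears three hydrogens, and H8 is one of them. C5 bears one hydrogen of its own and one carbon neighbour. That neighbour bears a bromine atom and two methyl groups, and it carries no hydrogen. The structure at the other end, `BOCC(C)(C)Br`, is again a single molecule, with no formal charge on any atom. As drawn, from left to right, this step is a hydride shift from boron to carbon in the Lewis adduct of a borane and a carbonyl compound.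

Between the two ends, one bond forms and one breaks. B8-H8 breaks, and H8-C5 forms, so H8 changes its partner from boron to carbon. C5 then bears two hydrogens, the former H8 and the one it carried from the start, along with its carbon neighbour and O7. B8 is left with two hydrogens and O7. C5-O7 drops to a single bond. B8-O7 is drawn as a single bond at both ends. O7 therefore ends with two single bonds, one to C5 and one to B8, and both formal charges are gone. B8 and C5 are bonded to O7 in both structures, so no heavy atom enters or leaves the molecule, and the atoms of the two sides are the same. The bromine atom and the two methyl groups stand on the carbon next to C5 at both ends, and no bond to them is drawn as changing. How far have H8-C5 and B8-H8 come at the saddle point of the path that joins these two structures?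

At B3LYP-D3(BJ)/def2-SVP in the gas phase: electronic energies, counted from the minimum at the reactant end of the path; a bond's progress is the share made of its change in Wiberg bond order between the path's two ends. The barrier comes to 14.3 kcal/mol, the reaction energy to -38.4 kcal/mol. The saddle point in numbers: H8-C5 2.11 Å (bond order 0.05) and B8-H8 1.24 Å (bond order 0.89). There the two forming and breaking bonds have come 5% of their way on the mean; in its class, 238 steps computed alike, the median is 9% and eight of ten lie between 5% and 13%: this step lies at the lower edge of that span, within a point of its end. Up to a reaction energy of -37.7 kcal/mol, their median, these steps make up the more downhill half, with saddle points at a median of 11%; the other half at 8%: 3 points apart, the more downhill half the further along, but step by step the tie is weak (a correlation of -0.25 between reaction energy and progress; short of -0.50): in this class the two halves do not part clearly; this step is of the more downhill half. Beside two other classes computed alike, from the most downhill on, each with its median reaction energy and the median of how far the bonds have come at its saddle points: this step's own class, 238 steps: -37.7 kcal/mol, 9%; 375 steps of the kind a Diels-Alder reaction of a 2-pyrone with an alkyne: -32.2 kcal/mol, 33%; 354 steps of the kind a four-electron ring opening of a 1-azetine: -6.3 kcal/mol, 47%. Within 4 points of the median of this step's class: there lie eight of ten or more of its steps, and so much a next step of the class has to allow for.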